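`C=C/[CH:4]=[N+:9](/C)[O-:1].C[C:3]#[C:5]C1CCC1`

The ring of atoms in which the bonds change runs through C4, N9, O1, C5 and C3 in the reaction `C=C/[CH:4]=[N+:9](/C)[O-:1].C[C:3]#[C:5]C1CCC1>>C=C[C@H:4]1[N:9](C)[O:1][C:5](C2CCC2)=[C:3]1C`. At the saddle point these reacting atoms form a ring of five atoms. On the left, C4 carries a vinyl group and is drawn double-bonded to N9; N9 bears a methyl group and a formal positive charge, and O1 bears a formal negative charge. In the alkyne, C3 carries a methyl group and C5 a cyclobutyl group. The step drawn here, read from left to right, is a 1,3-dipolar cycloaddition of a nitrone to an alkyne. Two bonds form, C4-C3 and O1-C5. C4-N9 drops to a single bond, and C3-C5 is drawn triple on the left and double on the right.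

The saddle point and the minima on both sides were optimised at B3LYP-D3(BJ)/def2-SVP; every other level is a single point on those geometries. How high is the barrier, what is the reaction energy, and how far do the two numbers differ from level to level? The setting, unless another is named: electronic energy, B3LYP-D3(BJ)/def2-SVP, the gas phase, with a barrier measured from the separated molecules. The calculation gives a barrier that comes to 11.4 kcal/mol above the separated molecules, in electronic energy at B3LYP-D3(BJ)/def2-SVP in the gas phase. Beside it stands a reaction energy that comes to -41.8 kcal/mol between the separate, relaxed molecules of the two sides, in electronic energy at B3LYP-D3(BJ)/def2-SVP in the gas phase.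

The first single point takes up the dispersion term. Here the step has a barrier that comes to 21.0 kcal/mol above the separated molecules, in electronic energy at B3LYP/def2-SVP//B3LYP-D3(BJ)/def2-SVP in the gas phase. The companion value is a reaction energy that comes to -33.3 kcal/mol between the separate, relaxed molecules of the two sides, in electronic energy at B3LYP/def2-SVP//B3LYP-D3(BJ)/def2-SVP in the gas phase. At B3LYP-D3(BJ)/def2-SVP, in electronic energy, the D3(BJ) dispersion term lowers the barrier, counted from the separated molecules, by 9.6 kcal/mol.

Next comes a change of basis set alone, which yields a barrier that comes to 10.6 kcal/mol above the separated molecules, in electronic energy at B3LYP-D3(BJ)/6-31G(d)//B3LYP-D3(BJ)/def2-SVP in the gas phase. With it goes a reaction energy that comes to -43.4 kcal/mol between the separate, relaxed molecules of the two sides, in electronic energy at B3LYP-D3(BJ)/6-31G(d)//B3LYP-D3(BJ)/def2-SVP in the gas phase. In electronic energy in the gas phase, the change from B3LYP-D3(BJ)/def2-SVP to B3LYP-D3(BJ)/6-31G(d)//B3LYP-D3(BJ)/def2-SVP moves the barrier, counted from the separated molecules, by 0.8 kcal/mol: the two values count as about the same.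

The same basis set with another functional gives a barrier that comes to 12.4 kcal/mol above the separated molecules, in electronic energy at M06-2X/6-31G(d)//B3LYP-D3(BJ)/def2-SVP in the gas phase. Its partner is a reaction energy that comes to -49.1 kcal/mol between the separate, relaxed molecules of the two sides, in electronic energy at M06-2X/6-31G(d)//B3LYP-D3(BJ)/def2-SVP in the gas phase.

Back on the first basis set, a further functional gives a barrier that comes to 10.2 kcal/mol above the separated molecules, in electronic energy at PBE0-D3(BJ)/def2-SVP//B3LYP-D3(BJ)/def2-SVP in the gas phase. Alongside stands a reaction energy that comes to -48.9 kcal/mol between the separate, relaxed molecules of the two sides, in electronic energy at PBE0-D3(BJ)/def2-SVP//B3LYP-D3(BJ)/def2-SVP in the gas phase. In electronic energy in the gas phase, the change from B3LYP-D3(BJ)/def2-SVP to PBE0-D3(BJ)/def2-SVP//B3LYP-D3(BJ)/def2-SVP lowers the barrier, counted from the separated molecules, by 1.2 kcal/mol.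

The last level changes functional and basis set at once, and it gives a barrier that comes to 15.3 kcal/mol above the separated molecules, in electronic energy at ωB97M-V/def2-TZVP//B3LYP-D3(BJ)/def2-SVP in the gas phase. The step then has a reaction energy that comes to -45.4 kcal/mol between the separate, relaxed molecules of the two sides, in electronic energy at ωB97M-V/def2-TZVP//B3LYP-D3(BJ)/def2-SVP in the gas phase. In electronic energy in the gas phase, the change from B3LYP-D3(BJ)/def2-SVP to ωB97M-V/def2-TZVP//B3LYP-D3(BJ)/def2-SVP raises the barrier, counted from the separated molecules, by 3.9 kcal/mol.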